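In the reactant `C1[C@@H]2O[C@H:5]([C:8]#[N:2])[C@H]12` the cyano group hangs from C5 through its carbon, C8, and N2 is the terminal atom of the triple bond. C5 is a ring carbon that carries one hydrogen. Its two ring neighbours are the ring oxygen and a carbon that belongs also to the fused cyclopropane. In the product `C1[C@@H]2O[C@H:5]([N+:2]#[C-:8])[C@H]12` the bicyclic skeleton is drawn unchanged, but the two-atom group is turned round: N2, now with a formal positive charge, is attached to C5, and C8 is the terminal atom with a formal negative charge. Two bonds therefore change. C8-C5 breaks and N2-C5 forms. At the saddle point the reacting atoms C5, C8 and N2 form a ring of three atoms.

The saddle point and the minima on both sides of it were optimised at B3LYP-D3(BJ)/def2-SVP in the gas phase, and the other levels are single points on those geometries. How high is the barrier to turning the group round on C5, and by how much does the number move when the level is changed? As a convention for what comes next, energies are given in electronic energy at B3LYP-D3(BJ)/def2-SVP in the gas phase, unless something else is named, and a barrier is counted from the minimum at the reactant end of the path.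

For the climb from the nitrile, on the geometries optimised at B3LYP-D3(BJ)/def2-SVP, the saddle point's and those of the minima on both sides, the barrier in electronic energy above the minimum at the reactant end of the path in the gas phase comes to 55.4 kcal/mol at M06-2X/def2-TZVP, 54.9 kcal/mol at ωB97M-V/def2-TZVP and 60.0 kcal/mol at B3LYP-D3(BJ)/def2-SVP.

The reaction energies are a separate matter. At the geometry's own level the calculation gives a reaction energy of 15.7 kcal/mol in electronic energy between the minima at the two ends of the path at B3LYP-D3(BJ)/def2-SVP in the gas phase. The first of the single-point levels gives a reaction energy of 15.4 kcal/mol in electronic energy between the minima at the two ends of the path at M06-2X/def2-TZVP//B3LYP-D3(BJ)/def2-SVP in the gas phase. The second gives a reaction energy of 15.7 kcal/mol in electronic energy between the minima at the two ends of the path at ωB97M-V/def2-TZVP//B3LYP-D3(BJ)/def2-SVP in the gas phase.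

There remain the shifts of the barrier against the geometry's own level, taken in the same order of levels. According to the calculation, going from B3LYP-D3(BJ)/def2-SVP to M06-2X/def2-TZVP//B3LYP-D3(BJ)/def2-SVP, in electronic energy in the gas phase, lowers the barrier, counted from the minimum at the reactant end of the path, by 4.6 kcal/mol. For the second single-point level, going from B3LYP-D3(BJ)/def2-SVP to ωB97M-V/def2-TZVP//B3LYP-D3(BJ)/def2-SVP, in electronic energy in the gas phase, lowers the barrier, counted from the minimum at the reactant end of the path, by 5.1 kcal/mol.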